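I read the drawing: `COC(=O)[C:5](S(C)(=O)=O)=[N+:9]=[N-:3].FC(F)[C:6]#[CH:8]>>COC(=O)[C@:5]1(S(C)(=O)=O)[N:9]=[N:3][C:6](C(F)F)=[CH:8]1`. C5 carries an ester group and a methylsulfonyl group. C5 is also bonded to N9, and N3 is the terminal nitrogen. On the other partner, C6 carries a difluoromethyl group and C8 carries a hydrogen. Two bonds must form: C5-C8 and N3-C6. The product holds a five-membered ring. I commit to that connectivity and name the step.

As drawn, from left to right, this step is a 1,3-dipolar cycloaddition of a diazo compound to an alkyne.

Now the forecast from the structures. The forecaster reasoned that both groups on C5 would pull electron density from the dipole. The forecaster thought the difluoromethyl group would leave the triple bond electron-poor. It judged that neither orbital pairing would be strongly favoured. It expected a barrier above that of a plain diazoacetate adding to a simple alkyne. The forecaster reasoned that two new sigma bonds would make the step exothermic in electronic energy.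

I need a convention for the numbers: energies are given in electronic energy at ωB97M-V/def2-TZVP//B3LYP-D3(BJ)/def2-SVP in the gas phase, unless something else is named, and a barrier is counted from the separated molecules. The calculation gives a barrier in electronic energy above the separated molecules at ωB97M-V/def2-TZVP//B3LYP-D3(BJ)/def2-SVP in the gas phase that comes to 19.1 kcal/mol. As to the height of the saddle point, the blind forecast of 22.0 kcal/mol for the barrier in electronic energy above the separated molecules at ωB97M-V/def2-TZVP//B3LYP-D3(BJ)/def2-SVP in the gas phase lies 2.9 kcal/mol over the calculated value.

I keep that zero and change the kind of energy, one term at a time. Next on my list is a barrier in electronic energy with zero-point energy above the separated molecules at ωB97M-V/def2-TZVP//B3LYP-D3(BJ)/def2-SVP in the gas phase that comes to 19.6 kcal/mol. Enthalpy comes with a barrier in enthalpy above the separated molecules at ωB97M-V/def2-TZVP//B3LYP-D3(BJ)/def2-SVP in the gas phase that comes to 19.4 kcal/mol. Free energy brings a barrier in free energy (harmonic, 1 atm) above the separated molecules at ωB97M-V/def2-TZVP//B3LYP-D3(BJ)/def2-SVP in the gas phase that comes to 32.0 kcal/mol. Treating the low modes differently, I read a barrier in free energy (low modes after Grimme, 1 atm) above the separated molecules at ωB97M-V/def2-TZVP//B3LYP-D3(BJ)/def2-SVP in the gas phase that comes to 33.2 kcal/mol.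

One term remains. A standard state is the reference concentration or pressure to which the free energy of dissolved species is referred. Taking that reference for the harmonic treatment, I have a barrier in free energy (harmonic, 1 M) above the separated molecules at ωB97M-V/def2-TZVP//B3LYP-D3(BJ)/def2-SVP in the gas phase that comes to 30.1 kcal/mol. The low-mode treatment stands at a barrier in free energy (low modes after Grimme, 1 M) above the separated molecules at ωB97M-V/def2-TZVP//B3LYP-D3(BJ)/def2-SVP in the gas phase that comes to 31.3 kcal/mol.

Now I move the zero to the complex. There I read a barrier in electronic energy above the complex of the two partners at ωB97M-V/def2-TZVP//B3LYP-D3(BJ)/def2-SVP in the gas phase that comes to 24.8 kcal/mol. Beside it stands a barrier in free energy (harmonic, 1 atm) above the complex of the two partners at ωB97M-V/def2-TZVP//B3LYP-D3(BJ)/def2-SVP in the gas phase that comes to 26.7 kcal/mol. The two zeros still need a gap. Counted from the complex of the two partners the barrier in electronic energy at B3LYP-D3(BJ)/def2-SVP in the gas phase is 8.7 kcal/mol higher than counted from the separated molecules. Keep basis-set superposition in mind: with a double-zeta basis, partners that sit close use each other's basis functions, so the complex and the saddle point both come out a few kcal/mol too low relative to the separated molecules.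

Last question: where does the step lead? The path ends with a -41.2 kcal/mol reaction energy in electronic energy between the minima at the two ends of the path at ωB97M-V/def2-TZVP//B3LYP-D3(BJ)/def2-SVP in the gas phase. The geometry level has a -40.7 kcal/mol reaction energy in electronic energy between the minima at the two ends of the path at B3LYP-D3(BJ)/def2-SVP in the gas phase. The separated species show a -50.3 kcal/mol reaction energy in electronic energy between the separate, relaxed molecules of the two sides at ωB97M-V/def2-TZVP//B3LYP-D3(BJ)/def2-SVP in the gas phase. The blind forecast of -30.0 kcal/mol for the reaction energy in electronic energy between the separate, relaxed molecules of the two sides at ωB97M-V/def2-TZVP//B3LYP-D3(BJ)/def2-SVP in the gas phase lies 20.3 kcal/mol over the calculated value.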